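`FC(F)(F)[C:1]#[N+:8][O-:5].FC(F)(F)Oc1ccc([C:7]#[N:2])cc1`

Which bonds have to be made and broken among C1, N2, O5 and C7 in `FC(F)(F)[C:1]#[N+:8][O-:5].FC(F)(F)Oc1ccc([C:7]#[N:2])cc1>>FC(F)(F)Oc1ccc(-[c:7]2[o:5][n:8][c:1](C(F)(F)F)[n:2]2)cc1`?

The step drawn here, read from left to right, is a 1,3-dipolar cycloaddition of a nitrile oxide to a cyano group.

Which bonds are new, and which are gone? Two bonds are new on the product side: C1-N2 and O5-C7. Neither pair of atoms is joined on the left, where C1 and O5 belong to one molecule and N2 and C7 to the other. No drawn bond is gone outright.

What are the two molecules that enter? One is the nitrile oxide, a chain of C1, N8 and O5, with C1-N8 drawn as a triple bond, a formal positive charge on N8 and a formal negative charge on O5. The other is a benzonitrile, and its cyano group is made up of C7 and N2, joined by a triple bond.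

What comes out? One neutral molecule, with a five-membered ring of O5, N8, C1, N2 and C7. Written with localised bonds, C1-N8 drops to a double bond, and N2-C7 drops to a double bond as well. The formal charges on N8 and O5 are gone.

What sits at the reacting atoms? C1 carries a trifluoromethyl group. C7 carries a benzene ring, and the para position of that ring holds a trifluoromethoxy group. O5 and N2 are the terminal atoms of their molecules and carry no substituent.

The geometries, the harmonic frequencies and the energies all come from one level, B3LYP-D3(BJ)/def2-SVP in the gas phase; for both reaction energies the reactant side's energy is taken off the product side's: a difference between the separate, relaxed molecules of the two sides; in this class two molecules become one; each species counts as an ideal gas at 1 atm, 298.15 K.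

This step's reaction energy: -60.8 kcal/mol in electronic energy, -41.6 kcal/mol in free energy; the correction is +19.2 kcal/mol.

Two molecules end as one, so free motion has turned into vibration: the entropy term alone comes to +16.6 kcal/mol; the rest of the correction, +2.6 kcal/mol, is zero-point energy and thermal enthalpy.

Whatever the class, over 22,021 computed steps in which two molecules become one, the largest with 28 non-hydrogen atoms, the corrections have their median at +18.1 kcal/mol; +16.1 kcal/mol to +19.7 kcal/mol holds four in five; so a step of no known class is estimated by its electronic reaction energy plus 18.1 kcal/mol, with 2.0 kcal/mol as the margin. The margin is too narrow for some kinds of joining, though, whose correction is only about 15 kcal/mol.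

Counting this class alone, 66 steps give a median correction of +17.4 kcal/mol, four in five between +16.2 kcal/mol and +18.4 kcal/mol; the step told here stands over that range.

On a further step of the class the estimate of the reaction energy in free energy is its electronic reaction energy plus 17.4 kcal/mol, give or take 1.2 kcal/mol, that range's farthest reach from its median; the two margins come from how far the corrections scatter; the error of the level itself is in neither.

On this step the coarser rule gives -42.7 kcal/mol against -41.6 kcal/mol computed: 1.1 kcal/mol apart, inside the coarser rule's margin of 2.0 kcal/mol.

The class's rule, worked likewise: -60.8 kcal/mol plus 17.4 kcal/mol gives -43.4 kcal/mol, 1.8 kcal/mol from the computed -41.6 kcal/mol, outside the class's margin of 1.2 kcal/mol; the nearer estimate is the coarser one.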